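`Cl/[CH:5]=[CH:2]\[O:7][CH2:6][CH:4]=[CH2:9]`

Let us put the bonds on the board. C5-C9 forms, and O7-C6 breaks. Around these two, C2-O7 rises to a double bond and C6-C4 rises to a double bond, while C5-C2 drops to a single bond and C4-C9 drops to a single bond. The reactant is `Cl/[CH:5]=[CH:2]\[O:7][CH2:6][CH:4]=[CH2:9]`, a single molecule with chlorine on C5 and the allyl part hanging from O7. The product is `Cl[C@@H:5]([CH2:9][CH:4]=[CH2:6])[CH:2]=[O:7]`, in which C5 carries the chlorine, the new allyl chain and the aldehyde carbon C2. Counting round the reacting atoms, C5, C2, O7, C6, C4 and C9, we get a ring of six atoms at the transition state, and the calculation finds it as a chair.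

Now we ask what we mean when we say the barrier of this step. How high is it, and counted from where? What does the same saddle point give when the level changes, or when a continuum is put around it?

Here we need a convention for our energies: barriers are counted from the reactant at its lowest located minimum; unless something else is named they are given in electronic energy, in the gas phase, at ωB97M-V/def2-TZVP//B3LYP-D3(BJ)/def2-SVP. With that settled, we write down a 31.9 kcal/mol barrier in electronic energy above the reactant at its lowest located minimum at ωB97M-V/def2-TZVP//B3LYP-D3(BJ)/def2-SVP in the gas phase.

Next, the starting point of the count. There is only one molecule here, yet the path from the saddle point ends in a minimum of its own on the reactant side. Counting from that one, we write a 32.2 kcal/mol barrier in electronic energy above the minimum at the reactant end of the path at ωB97M-V/def2-TZVP//B3LYP-D3(BJ)/def2-SVP in the gas phase.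

Now we keep the geometries and change the level. Side by side, on the geometries optimised at B3LYP-D3(BJ)/def2-SVP, the saddle point's and those of the minima on both sides, the barrier in electronic energy above the reactant at its lowest located minimum in the gas phase comes to 26.4 kcal/mol at B3LYP-D3(BJ)/def2-SVP, 32.7 kcal/mol at M06-2X/def2-TZVP, 29.6 kcal/mol at PBE0-D3(BJ)/def2-SVP, 32.6 kcal/mol at ωB97X-D/def2-TZVP and 31.9 kcal/mol at ωB97M-V/def2-TZVP. Set against the level of the geometry itself, in electronic energy in the gas phase, the change from B3LYP-D3(BJ)/def2-SVP to PBE0-D3(BJ)/def2-SVP//B3LYP-D3(BJ)/def2-SVP raises the barrier, counted from the reactant at its lowest located minimum, by 3.2 kcal/mol. Going on, in electronic energy in the gas phase, the change from B3LYP-D3(BJ)/def2-SVP to M06-2X/def2-TZVP//B3LYP-D3(BJ)/def2-SVP raises the barrier, counted from the reactant at its lowest located minimum, by 6.2 kcal/mol. Likewise, in electronic energy in the gas phase, the change from B3LYP-D3(BJ)/def2-SVP to ωB97X-D/def2-TZVP//B3LYP-D3(BJ)/def2-SVP raises the barrier, counted from the reactant at its lowest located minimum, by 6.2 kcal/mol.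

The medium comes at the end, with two solvents and two continuum models for each. For toluene, going from the gas phase to a conductor-like polarizable continuum model of toluene at B3LYP-D3(BJ)/def2-SVP, in electronic energy, moves the barrier, counted from the reactant at its lowest located minimum, by 0.3 kcal/mol, which counts as about the same. With the other model, going from the gas phase to the SMD (solvation model based on density) continuum model of toluene at B3LYP-D3(BJ)/def2-SVP, in electronic energy, moves the barrier, counted from the reactant at its lowest located minimum, by 0.6 kcal/mol, which counts as about the same. For acetonitrile, going from the gas phase to a conductor-like polarizable continuum model of acetonitrile at B3LYP-D3(BJ)/def2-SVP, in electronic energy, moves the barrier, counted from the reactant at its lowest located minimum, by 0.5 kcal/mol, which counts as about the same. And finally, going from the gas phase to the SMD (solvation model based on density) continuum model of acetonitrile at B3LYP-D3(BJ)/def2-SVP, in electronic energy, moves the barrier, counted from the reactant at its lowest located minimum, by 0.4 kcal/mol, which counts as about the same.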